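`C[S:5][O:7][C@@H:1](c1ccccc1F)[C:8]#[CH:6]`

A: C1 carries a hydrogen, an ortho-fluorophenyl ring, the oxygen O7 and the alkyne carbon C8. O7 is bonded to S5, and S5 carries a methyl group. C8 is triple-bonded to C6, the alkyne end, and C6 carries a hydrogen.

B: How is the step drawn?

A: From left to right it reads `C[S:5][O:7][C@@H:1](c1ccccc1F)[C:8]#[CH:6]>>C[S@:5]([CH:6]=[C:8]=[CH:1]c1ccccc1F)=[O:7]`

B: Which bonds change?

A: C6-S5 forms and C1-O7 breaks. C8-C1 rises to a double bond, and O7-S5 rises to a double bond. C6-C8 goes from a triple bond to a double bond. As drawn, from left to right, this step is a [2,3]-sigmatropic rearrangement of a propargylic sulfenate to an allenyl sulfoxide.

B: What would one expect from the structures alone?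

A: The forecaster reasoned that a weak oxygen-carbon linkage would give way to a strong sulfoxide bond. It concluded that the step would run strongly downhill. It expected an early transition state from that driving force.

B: And the two bonds drawn as forming and breaking?

A: The forecaster expected the aryl ring to ease the loss of oxygen by spreading the positive charge that would develop at C1. It reasoned that C1-O7 would change before C6-S5.

B: How many stages would that take?

A: The forecaster pictured a single stage with no intermediate. It guessed a figure for the barrier too.

B: Now the path. How are its energies counted?

A: Unless something else is named, barriers are counted from the minimum at the reactant end of the path and given in electronic energy, in the gas phase, at B3LYP-D3(BJ)/def2-SVP. By bond order is meant the Wiberg bond order in the IAO basis.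

B: Take C6-S5 and C1-O7. Where do they stand near the reactant end?

A: Once 1% of the stretch of the path in which the bonds change lies behind, the electronic energy at B3LYP-D3(BJ)/def2-SVP in the gas phase has come to 7.4 kcal/mol above the minimum at the reactant end of the path; C6-S5 measures 3.00 Å (bond order 0.03), C1-O7 measures 1.49 Å (0.86).

B: Where does the transition state lie?

A: The transition state lies at 35% of the stretch of the path in which the bonds change.

B: How high?

A: The calculation gives a 21.2 kcal/mol barrier at ωB97M-V/def2-TZVP//B3LYP-D3(BJ)/def2-SVP in the gas phase, in electronic energy, above the minimum at the reactant end of the path. On the path itself the climb comes out as a 15.6 kcal/mol barrier at B3LYP-D3(BJ)/def2-SVP in the gas phase, in electronic energy, above the minimum at the reactant end of the path. The blind forecast of 19.0 kcal/mol for the barrier in electronic energy above the minimum at the reactant end of the path at B3LYP-D3(BJ)/def2-SVP in the gas phase came out 3.4 kcal/mol too high.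

B: How far have C1-O7 and C6-S5 moved at that point?

A: At the transition state, C1-O7 is further along than C6-S5. The blind forecast that the transition state would be early does not hold: at the transition state the two forming and breaking bonds stand, on average, at 41% of their change in bond order; under 40% counts as early and over 60% as late, so it is central; the per cent of the stretch measures something else, the place on the way.

B: Do these two bonds change together or one after the other?

A: C1-O7 is half changed at 33% of the stretch of the path in which the bonds change, and C6-S5 is half changed at 51% of that stretch. The blind forecast that C1-O7 would change before C6-S5 along the path has the numbers leaning in its favour: they put C1-O7 ahead, though not by enough on every measure for a firm call.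

B: How many stages does the path have?

A: The forecast that the path would run in one stage holds: the path has a single stage.

B: One more point of the path. Where do C6-S5 and C1-O7 stand there?

A: Once 98% of the stretch of the path in which the bonds change lies behind, the electronic energy at B3LYP-D3(BJ)/def2-SVP in the gas phase has come to 3.1 kcal/mol above the minimum at the reactant end of the path; C6-S5 measures 1.90 Å (bond order 0.74), C1-O7 measures 2.69 Å (0.05). At 98% of that stretch the path is not yet at its end: the energy there lies 4.2 kcal/mol above the minimum at the product end of the path. The step comes with a -1.1 kcal/mol reaction energy at B3LYP-D3(BJ)/def2-SVP in the gas phase, in electronic energy, between the minima at the two ends of the path.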